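The bonds to be made and broken in `CC(=O)Oc1ccccc1[C:6]1=[CH:8][C:1](=[O:4])[C:9](=[O:10])[O:3]1>>CC(=O)Oc1ccccc1[C:6]([CH:8]=[C:1]=[O:4])=[O:3].[C-:9]#[O+:10]` can all be read off the labels. Two bonds break, O3-C9 and C9-C1, and both of them meet at C9. No pair of atoms that stood apart in the reactant ends up bonded, so whatever is made here is made within bonds already drawn. O3-C6 rises to a double bond, which turns the ring oxygen into a ketone oxygen on C6. C8-C6 drops to a single bond, and C1-C8 rises to a double bond. C9-O10 rises to a triple bond, that of carbon monoxide. C1-O4 is drawn double on both sides of the arrow, and C1 ends as the middle carbon of a ketene, with C8 and O4 as its two neighbours.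

The reactant is a five-membered ring of C6, C8, C1, C9 and O3, with a ketone at C1 and the carbonyl of a ring ester at C9. The ring opens and its atoms part into two molecules. C9 and O10 leave as carbon monoxide, and the open chain C6, C8, C1 stays behind, with O3 on one end and O4 on the other: an acyl ketene. Counting neighbours, C9 has three in the reactant and one in the product, C1 has three and then two, and O3 has two and then one. C6 carries an aryl ring on both sides of the arrow, and the acetate ester ortho on that ring holds no labelled atom. The question left is how high the barrier to this ring opening stands.

Each number in a solvent rests on single points at the gas-phase geometries, in electronic energy at B3LYP-D3(BJ)/def2-SVP, and is set against the gas phase; the barrier is counted from the minimum at the reactant end of the path; up to 0.5 kcal/mol counts as about the same. For this loss of carbon monoxide from the ring, the calculation gives a barrier of 28.5 kcal/mol in the gas phase. The conductor-like model raises the barrier by 2.8 kcal/mol in acetonitrile and raises it by 1.5 kcal/mol in toluene. C9 and O10 are the pair that departs from the ring as drawn. SMD raises the barrier by 4.1 kcal/mol in acetonitrile and raises it by 2.6 kcal/mol in toluene. Between the conductor-like model and SMD the barrier differs most for acetonitrile: by 1.3 kcal/mol, SMD's being the higher. Charges are IAO charges. The labelled atoms are the ring carbons C1, C6, C8 and C9, the ring oxygen O3 and the carbonyl oxygens O4 and O10; at them O3-C9 and C9-C1 break, O3-C6 and C1-C8 rise to double bonds, C9-O10 rises to a triple bond, C8-C6 drops to a single bond, and C1-O4 is drawn double throughout. Signs aside, the labelled atoms bear about as much charge at the transition state as at the reactant end of the path. Of every 100 steps computed alike whose labelled atoms bear about as much charge, signs aside, at the transition state, acetonitrile in the conductor-like model lowers the barrier in 46, leaves it about the same in 36 and raises it in 18: this step is one of the 18 with the higher barrier; in SMD acetonitrile raises this step's barrier.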